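`FC(F)(F)c1cccc([C@H:8]([CH2:5][CH:2]=[CH2:4])[CH:3]=[CH2:9])c1`

Note to self: read the drawing first. C8 is the carbon to look at. It carries one hydrogen, the benzene ring, the vinyl group made of C3 and C9, and the allyl chain that runs from C5 through C2 to C4. The trifluoromethyl group stands on the ring, meta to the ring carbon that bears C8. C4 and C9 are the two terminal methylene ends, and C5 is the methylene that joins the chain to C8.

The step as drawn: `FC(F)(F)c1cccc([C@H:8]([CH2:5][CH:2]=[CH2:4])[CH:3]=[CH2:9])c1>>FC(F)(F)c1cccc(/[CH:8]=[CH:3]/[CH2:9][CH2:4][CH:2]=[CH2:5])c1`. As drawn, from left to right, this step is a Cope rearrangement.

C4-C9 forms and C5-C8 breaks. C3-C9 drops to a single bond and C8-C3 rises to a double bond. On the other arm, C4-C2 drops to a single bond and C2-C5 rises to a double bond. In the calculation the reacting atoms form a ring of six atoms at the transition state, lying roughly as in the boat form of cyclohexane.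

The forecaster reasoned that a boat arrangement would add a penalty to the barrier. It thought the aryl ring would take a part of that back by stabilising the transition state. The forecaster reasoned that the ring on C8 would stabilise radical-like character at that carbon, so cleavage of C5-C8 should run ahead of formation of C4-C9. The forecaster assumed the trifluoromethyl group would temper this effect without reversing it. The forecaster judged that the transition state should be early, since bond breaking should lead and the product would gain conjugation between C8-C3 and the ring. The path should pass through one saddle point in a single stage, with no intermediate along the way.

Now the calculation. What follows is electronic energy at B3LYP-D3(BJ)/def2-SVP in the gas phase, with each barrier counted from the minimum at the reactant end of the path, wherever nothing else is named. Bond orders are Wiberg bond orders in the IAO basis.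

Two bonds to watch, C4-C9 and C5-C8: the point at 2% of the stretch of the path in which the bonds change has an electronic energy at B3LYP-D3(BJ)/def2-SVP in the gas phase of 16.3 kcal/mol above the minimum at the reactant end of the path, with 2.77 Å for C4-C9 (bond order 0.02), 1.70 Å for C5-C8 (0.87).

Where does the transition state lie? 49% of the stretch of the path in which the bonds change lies before the transition state. The blind forecast that the transition state would be early does not hold: the two forming and breaking bonds have made 48% of their change in bond order at the transition state, on average: by that measure (under 40% early, over 60% late) it is central; where it lies on the way, in per cent of the stretch, is another measure. At the transition state, C4-C9 is less advanced than C5-C8.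

Do the two bonds change together or one after the other? C5-C8 is half changed at 40% of the stretch of the path in which the bonds change; C4-C9 is half changed at 61% of that stretch. As for the sequence, the blind forecast that C5-C8 would change before C4-C9 along the path holds: along the path C5-C8 changes before C4-C9.

How high is the saddle point? The calculation gives a 43.2 kcal/mol barrier above the minimum at the reactant end of the path, in electronic energy at ωB97M-V/def2-TZVP//B3LYP-D3(BJ)/def2-SVP in the gas phase. Beside it stands a 34.0 kcal/mol barrier above the minimum at the reactant end of the path, in electronic energy at B3LYP-D3(BJ)/def2-SVP in the gas phase. The blind forecast of 40.0 kcal/mol for the barrier in electronic energy above the minimum at the reactant end of the path at B3LYP-D3(BJ)/def2-SVP in the gas phase lies 6.0 kcal/mol over the calculated value. The blind forecast that the path would run in one stage holds: the path has a single stage.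

Then C4-C9 and C5-C8 again: the point at 73% of the stretch of the path in which the bonds change has an electronic energy at B3LYP-D3(BJ)/def2-SVP in the gas phase of 27.0 kcal/mol above the minimum at the reactant end of the path, with 2.04 Å for C4-C9 (bond order 0.67), 2.50 Å for C5-C8 (0.11).

From the point at 73% of that stretch the energy has 32.9 kcal/mol yet to fall to the minimum at the product end of the path. Next comes a reaction energy of -5.9 kcal/mol between the minima at the two ends of the path, in electronic energy at B3LYP-D3(BJ)/def2-SVP in the gas phase.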